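In `C1COC(/[CH:4]=[S+:7]/[O-:9])O1.CC(C)(C)[C:8]#[CH:1]>>CC(C)(C)[C:8]1=[CH:1][O:9][S:7][C@@H:4]1C1OCCO1`, which bonds have to be made and broken, and how high is the barrier?

As drawn, from left to right, this step is a 1,3-dipolar cycloaddition of a sulfine (a thiocarbonyl oxide) to an alkyne.

Two bonds form, C4-C8 and O9-C1. Alongside them, C4-S7 drops to a single bond and C8-C1 goes from a triple bond to a double bond. No bond breaks outright: every pair of atoms joined in the starting molecules is still joined in the product.

Now let us look at what carries those atoms. In the sulfine, `[O-:9]/[S+:7]=[CH:4]/C1OCCO1`, the reacting chain runs C4, S7, O9. C4 is doubly bonded to S7, which bears a formal positive charge, and O9 is singly bonded to S7 and bears a formal negative charge. C4 also carries one hydrogen and the acetal carbon of a dioxolane ring. That saturated ring of five atoms, with its two oxygens, has no bond on the list of changes.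

The partner, `[CH:1]#[C:8]C(C)(C)C`, is a terminal alkyne. C1 is the end carbon and bears a hydrogen, while C8 bears a tert-butyl group. As drawn, then, C4 joins the alkyne carbon with the tert-butyl group, and O9 joins the end carbon. At the saddle point the reacting atoms C4, S7, O9, C1 and C8 form a ring of five atoms.

The product, `CC(C)(C)[C:8]1=[CH:1][O:9][S:7][C@@H:4]1C1OCCO1`, has a new ring of five atoms holding sulfur and oxygen side by side, and the formal charges are gone. C4 is now a stereocentre, and C8-C1 is the double bond of that ring.

Barriers from the separated molecules, in electronic energy, in the gas phase, on geometries optimised at B3LYP-D3(BJ)/def2-SVP.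

From B3LYP-D3(BJ)/def2-SVP to ωB97M-V/def2-TZVP this step's barrier goes from 13.5 kcal/mol to 25.1 kcal/mol: by +11.6 kcal/mol.

Eight of ten of the 511 steps of its class computed alike show a move between +9.5 kcal/mol and +11.7 kcal/mol, with a median of +10.6 kcal/mol: this step lies inside that span.

A next step of this class computed alike: its barrier at B3LYP-D3(BJ)/def2-SVP plus the class's median, give or take 1.1 kcal/mol, is what to expect at ωB97M-V/def2-TZVP: it held in eight of ten or more of these steps.

For this step the sum is 24.1 kcal/mol and the barrier at ωB97M-V/def2-TZVP 25.1 kcal/mol: 1.0 kcal/mol apart, within the allowance.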